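`C1CC1[NH2+:4][BH3-:1].C[C@@H](OC(F)(F)F)[CH:2]=[O:8]`

Two bonds have to be made in this step, H4-O8 and H1-C2, and two have to be broken, H4-N4 and B1-H1, in the reaction `C1CC1[NH2+:4][BH3-:1].C[C@@H](OC(F)(F)F)[CH:2]=[O:8]>>C1CC1[NH:4][BH2:1].C[C@@H](OC(F)(F)F)[CH2:2][OH:8]`. As drawn, from left to right, this step is a transfer of two hydrogens from an amine borane to a carbonyl group. In the amine borane `[BH3-:1][NH2+:4]C1CC1`, N4 carries a formal positive charge and B1 a formal negative charge; N4 also bears a ring of three carbons, H4 is bonded to N4, and H1 is bonded to B1. The other partner, `C[C@H]([CH:2]=[O:8])OC(F)(F)F`, has its carbonyl group at C2, which is double-bonded to O8 and holds one hydrogen of its own. The carbon next to C2 is a stereocentre that carries a methyl group and a trifluoromethoxy group. As drawn, H1 goes from B1 to C2, and H4 goes from N4 to O8. C2-O8 drops to a single bond in `C[C@H](CO)OC(F)(F)F`, and the two formal charges are gone from `BNC1CC1`.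

Two conventions apply from here on. Unless something else is named, barriers are counted from the complex of the two partners and given in electronic energy, in the gas phase, at B3LYP-D3(BJ)/def2-SVP. Here, the bond orders are of Wiberg's kind, in the IAO basis and the charges are IAO charges.

Where on the path does the transition state lie? The transition state is reached at 42% of the stretch of the path in which the bonds change. How high does the path stand at that point? The climb comes out as a 6.0 kcal/mol barrier at B3LYP-D3(BJ)/def2-SVP in the gas phase, in electronic energy, above the complex of the two partners. Beside it stands a 10.3 kcal/mol barrier at ωB97M-V/def2-TZVP//B3LYP-D3(BJ)/def2-SVP in the gas phase, in electronic energy, above the complex of the two partners. How far have the four bonds come at that point? Early or late is judged here by the bond orders: on average the four forming and breaking bonds have come 35% of their way at the transition state (early under 40%, late over 60%), which makes it early; the place on the way, in per cent of the stretch, is a second measure. Which bonds have moved further at the transition state? H1-C2 is further along than H4-O8 at the transition state, and B1-H1 is further along than H4-N4 at the transition state.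

Do the bonds change together or one after the other? Along the path H4-O8 and H4-N4 change together. At H1, B1-H1 has made half of its change by 43% of the stretch of the path in which the bonds change, and H1-C2 has made half of its change by 44% of that stretch. The path has a single stage.

Now look at H4 and its two bonds, H4-N4 and H4-O8. 50% into the stretch of the path in which the bonds change, the electronic energy at B3LYP-D3(BJ)/def2-SVP in the gas phase stands at 3.9 kcal/mol above the complex of the two partners; H4-O8 is 1.23 Å long (bond order 0.44), H1-C2 is 1.24 Å long (0.61), H4-N4 is 1.28 Å long (0.44), B1-H1 is 1.48 Å long (0.33). Then take B1-H1 and H1-C2, the two bonds at H1. 97% into that stretch the energy stands at -14.3 kcal/mol; H4-O8 is 0.98 Å long (bond order 0.79), H1-C2 is 1.11 Å long (0.88), H4-N4 is 1.90 Å long (0.08), B1-H1 is 1.94 Å long (0.06). The path goes on beyond the point at 97% of that stretch: the energy there is still 6.1 kcal/mol above the minimum at the product end of the path. The step comes out with a reaction energy of -20.4 kcal/mol at B3LYP-D3(BJ)/def2-SVP in the gas phase, in electronic energy, between the minima at the two ends of the path.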